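What did the forecaster have to go on? Only the drawn structures, the list of bonds that change, and the kind of energy asked for; no length, no energy and no bond order from any calculation. The open chain is `N/[CH:2]=[CH:6]\C[CH:7]=[O:5]`, and it closes to `N[C@@H:2]1[O:5][C@@H:7]2C[C@@H:6]21`. An amino group sits on C2, C2 is doubly bonded to C6, and a single methylene group links C6 to the aldehyde carbon C7, which carries O5. In the product C7-C6 forms and C2-O5 forms. The drawn product therefore holds a three-membered carbon ring and a four-membered ring with one oxygen, sharing one edge.

From this the forecaster reasoned that the amino group would make C6 the nucleophilic end of the alkene, and that C7 would be the electrophilic end of the carbonyl group. It reasoned that C6 should reach for C7 while O5 would swing onto C2 with some delay, so that the carbon-carbon contact should be the tighter of the two at the saddle point. The forecaster thought that separated charges without any surrounding medium would be costly. It expected the small fused rings to make the product poor in energy, so that the transition state should look like the product. On such a path, with a geometry it judged close to forbidden, the barrier was expected to be high.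

What has to be known first is the geometry at the saddle point, where the reacting atoms form a ring of four. The optimised structure has C7-C6 measuring 1.67 Å at the transition state. On that distance, the forecast of 2.02 Å for C7-C6 is 0.35 Å longer than the calculated value. And the oxygen contact? There the same structure shows C2-O5 measuring 2.26 Å. The forecast of 2.25 Å for C2-O5 is 0.01 Å shorter than the calculated value and counts as a hit.

Distances alone leave open how much bonding has been made, and that calls for a convention: bond orders are Wiberg bond orders in the IAO basis and charges are IAO charges, at B3LYP-D3(BJ)/def2-SVP. By that count C7-C6 stands at 68% of its change in bond order at the transition state, and C2-O5 stands at 23% of its change in bond order. For the pair, the two forming bonds have made 46% of their change in bond order on average. As to where the saddle point lies between the two ends, the blind forecast that the transition state would be late does not hold: the saddle point is central.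

How high is the climb? One more convention is needed for that: what follows is electronic energy at ωB97M-V/def2-TZVP on geometries from B3LYP-D3(BJ)/def2-SVP in the gas phase wherever nothing else is named, with each barrier counted from the minimum at the reactant end of the path. The two ends of the path are separated by a reaction energy in electronic energy between the minima at the two ends of the path at ωB97M-V/def2-TZVP//B3LYP-D3(BJ)/def2-SVP in the gas phase that comes to 28.7 kcal/mol. The calculation finds a barrier of 60.9 kcal/mol in electronic energy above the minimum at the reactant end of the path at ωB97M-V/def2-TZVP//B3LYP-D3(BJ)/def2-SVP in the gas phase. Concerning this height, the blind forecast of 39.0 kcal/mol for the barrier in electronic energy above the minimum at the reactant end of the path at ωB97M-V/def2-TZVP//B3LYP-D3(BJ)/def2-SVP in the gas phase lies 21.9 kcal/mol under the calculated value.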